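Student: How do these two molecules become a single ring, and what does the path between them look like?

Tutor: Let's begin at the reactant end, with each partner just as it is drawn. The reaction as drawn is `C[N-:4][N+:9]#[C:6]c1ccc(F)cc1.c1coc([C:5]#[CH:8])n1>>C[n:4]1[n:9][c:6](-c2ccc(F)cc2)[c:5](-c2ncco2)[cH:8]1`. The step drawn here, read from left to right, is a 1,3-dipolar cycloaddition of a nitrile imine to an alkyne.

Take one partner, `C[N-:4][N+:9]#[C:6]c1ccc(F)cc1`. Its chain runs from a methyl group through N4 and N9 to C6. N4 carries a formal negative charge and N9 a formal positive charge, and N9 is drawn with a triple bond to C6. C6 also holds a benzene ring with a fluorine atom opposite the point of attachment.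

Now the other partner, `c1coc([C:5]#[CH:8])n1`. C5 and C8 are the two carbons of its triple bond. C8 carries a hydrogen, and C5 is joined to a five-membered ring with one oxygen and one nitrogen, at the ring carbon that lies between those two atoms.

Compare this with the other side of the arrow. The product, `C[n:4]1[n:9][c:6](-c2ccc(F)cc2)[c:5](-c2ncco2)[cH:8]1`, holds a five-membered ring of N4, N9, C6, C5 and C8. Reading round it, N4 is bonded to C8 and N9, N9 to C6, C6 to C5, and C5 to C8. So two bonds form, C6-C5 and N4-C8. Every group stays where it was: the methyl group on N4, the fluorinated ring on C6, the ring with oxygen and nitrogen on C5, the hydrogen on C8. The product as drawn has no formal charges.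

To follow the path we need an energy and a bond order at each place on it. In what follows, energies are given in electronic energy at B3LYP-D3(BJ)/def2-SVP in the gas phase and a barrier is counted from the complex of the two partners, unless something else is named. Likewise, the bond orders are of Wiberg's kind, in the IAO basis.

Keep your eye on N4 and C8, and on C6 and C5. Where does the transition state lie? The transition state is reached at 23% of the stretch of the path in which the bonds change. At 23% of the stretch of the path in which the bonds change, the electronic energy at B3LYP-D3(BJ)/def2-SVP in the gas phase is 10.2 kcal/mol above the complex of the two partners, with C6-C5 at 2.48 Å (bond order 0.16), N4-C8 at 2.25 Å (0.24).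

How high is the barrier? The calculation finds a barrier of 10.2 kcal/mol in electronic energy above the complex of the two partners at B3LYP-D3(BJ)/def2-SVP in the gas phase. Beside it stands a barrier of 10.9 kcal/mol in electronic energy above the complex of the two partners at ωB97M-V/def2-TZVP//B3LYP-D3(BJ)/def2-SVP in the gas phase.

Is this transition state early or late? Early or late is judged here by the bond orders: on average the two forming bonds have come 15% of their way at the transition state (early under 40%, late over 60%), which makes it early; the place on the way, in per cent of the stretch, is a second measure. The path has a single stage.

Now return to the two forming bonds, C6-C5 and N4-C8. At 49% of the stretch of the path in which the bonds change, the electronic energy at B3LYP-D3(BJ)/def2-SVP in the gas phase is 1.0 kcal/mol below the complex of the two partners, with C6-C5 at 2.16 Å (bond order 0.49), N4-C8 at 1.93 Å (0.62). At 49% of that stretch the path is not yet at its end: the energy there lies 106.3 kcal/mol above the minimum at the product end of the path. In the calculation, the step has a -107.3 kcal/mol reaction energy in electronic energy between the minima at the two ends of the path at B3LYP-D3(BJ)/def2-SVP in the gas phase.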